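On seeing the structures, the forecaster asked which end of one molecule would meet which end of the other. I start there and write the step down: `C[CH:1]=[N+:2]=[N-:7].Clc1ccc(C[C:5]#[CH:9])cc1>>C[C@@H:1]1[N:2]=[N:7][CH:9]=[C:5]1Cc1ccc(Cl)cc1`. As drawn, from left to right, this step is a 1,3-dipolar cycloaddition of a diazo compound to an alkyne. Partner A is `C[CH:1]=[N+:2]=[N-:7]`, which bears C1, N2 and N7, and partner B is `[CH:9]#[C:5]Cc1ccc(Cl)cc1`, which bears C5 and C9.

I read the drawing atom by atom. C1 carries a methyl group and one hydrogen, and it is bonded to N2, which is bonded to N7. C5 carries a methylene group linked to a benzene ring. The chlorine stands opposite that methylene on the ring. C9 is the terminal alkyne carbon and carries one hydrogen. Two bonds form: C1-C5 and N7-C9. A ring of five atoms closes through C1, N2, N7, C9 and C5. C1-N2 drops to a single bond, and C5-C9 drops to a double bond. The benzene ring and its chlorine stay outside the bonds that change. So the carbon with the methyl group ends up right beside the carbon with the benzyl arm.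

Now the forecaster's line of thought. The forecaster reasoned that two substituted carbons meeting at C1-C5 would cost energy. It judged the alkyne unactivated and expected a barrier raised by that as well. It reasoned that the methyl group on C1 should help somewhat by lifting the highest occupied orbital of the dipole. The forecaster judged that this help would oppose that cost, and it concluded with one figure for the barrier above the complex of the two partners.

For the saddle point, the forecaster reasoned that the carbon end of the dipole would be the more nucleophilic end. It expected C1-C5 to form ahead of N7-C9, with a figure for each distance and the N7-C9 figure the longer one. It concluded that both distances would stay far from final bond lengths. It expected only a modest bend in the alkyne and an early transition state.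

I turn to the calculation now and take one question at a time. Does the path pause anywhere on the way? The path has a single stage, and its saddle point has a single imaginary frequency of 464i cm-1.

Next come the two distances. The optimised structure has a C1-C5 distance of 2.27 Å at the transition state. The forecast of 2.22 Å for C1-C5 proved 0.05 Å too short, which counts as a hit. Across the ring I read an N7-C9 distance of 2.31 Å. The forecast of 2.50 Å for N7-C9 proved 0.19 Å too long. For scale I go to the product, with a C1-C5 distance of 1.50 Å at the product end of the path and an N7-C9 distance of 1.43 Å.

How far have the bonds come? The bond orders are of Wiberg's kind, in the IAO basis and the charges are IAO charges, at B3LYP-D3(BJ)/def2-SVP. For the pair that forms, the bond order of C1-C5 at the transition state, 0.29, and that of N7-C9, 0.26, are about the same. Among the bonds drawn in the partners, the saddle point has C1-N2 with a bond order of 1.30 at the transition state, C5-C9 with a bond order of 2.57 and N2-N7 with a bond order of 2.28. On average the two forming bonds stand at 26% of their change in bond order, with a synchronicity of 0.89 at the transition state. The blind forecast that the transition state would be early holds: the saddle point is early.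

Next I follow the charge between the two molecules. Partner A has given up 0.11 e of charge at the transition state, and partner B has taken up 0.11 e of charge at the transition state.

The energy comes now. Unless the sentence names something else, read every energy as electronic energy at ωB97M-V/def2-TZVP on geometries from B3LYP-D3(BJ)/def2-SVP in the gas phase and every barrier as measured from the complex of the two partners. I begin with the orbitals of the partners. The gap from the HOMO of partner B to the LUMO of partner A at B3LYP-D3(BJ)/def2-SVP, 5.5 eV, is larger than the gap from the HOMO of partner A to the LUMO of partner B at B3LYP-D3(BJ)/def2-SVP, 5.0 eV.

What does reaching the saddle point cost each partner, and what comes back? The 16.2 kcal/mol of electronic energy to distort partner A, the 10.6 kcal/mol of electronic energy to distort partner B and the electronic interaction energy of -16.3 kcal/mol between them add up to the barrier of 10.5 kcal/mol in electronic energy above the separated molecules at B3LYP-D3(BJ)/def2-SVP in the gas phase.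

I look across the whole step next. The calculation arrives at a reaction energy of -54.2 kcal/mol at ωB97M-V/def2-TZVP//B3LYP-D3(BJ)/def2-SVP in the gas phase, in electronic energy, between the minima at the two ends of the path.

Now the height itself. For this step I get a 19.1 kcal/mol barrier at ωB97M-V/def2-TZVP//B3LYP-D3(BJ)/def2-SVP in the gas phase, in electronic energy, above the complex of the two partners. The blind forecast of 16.0 kcal/mol for the barrier in electronic energy above the complex of the two partners at ωB97M-V/def2-TZVP//B3LYP-D3(BJ)/def2-SVP in the gas phase proved 3.1 kcal/mol too low.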